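At the saddle point five atoms make the ring in which the bonds change, and they are the labelled atoms of this reaction: `FC(F)(F)[C:1]#[N+:4][O-:6].O=C1C=C(Cl)C(=O)[CH:8]=[CH:2]1>>O=C1C=C(Cl)C(=O)[C@@H:8]2[C:1](C(F)(F)F)=[N:4][O:6][C@H:2]12`.

Where do these five atoms come from? C1, N4 and O6 form the chain of the nitrile oxide. C1 carries the trifluoromethyl group and is triple-bonded to N4, N4 bears a formal plus, and O6 bears a formal minus. C8 and C2 are the two carbons of one double bond in the chloroquinone.

Which double bond of the chloroquinone takes part? Its six-membered ring holds two carbonyl groups and two carbon-carbon double bonds. One double bond bears the chlorine. The other is C8-C2, with one hydrogen on each carbon. The new bonds are drawn at C8 and C2, and the chlorine-bearing double bond stands unchanged in the product. C8 is joined to the carbonyl carbon next to the chlorine-bearing carbon, and C2 is joined to the other carbonyl carbon.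

Which end of the chain meets which carbon? C1 meets C8, and C1-C8 forms. O6 meets C2, and O6-C2 forms. Both new bonds form in the same step. The trifluoromethyl-bearing carbon therefore stands on C8 in the product, and the oxygen stands on C2.

What becomes of the old bonds? C1-N4 drops to a double bond, and C8-C2 drops to a single bond. O6-N4 is drawn as a single bond on both sides of the arrow. The product as drawn carries no formal charges. Read in sequence, C1, N4, O6, C2 and C8 close a new ring that shares C2 and C8 with the old one, and each of these two carbons still holds its hydrogen.

How high is the barrier of this step?

No structure was relaxed in a solvent: each number there rests on single points at the gas-phase geometries and is set against the gas phase; energies are electronic, at B3LYP-D3(BJ)/def2-SVP, the barrier counted from the complex of the two partners; 0.5 kcal/mol or less counts as about the same. The calculation gives this step a barrier of 12.5 kcal/mol in the gas phase.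

For acetonitrile, the conductor-like model lowers the barrier by 0.3 kcal/mol; SMD lowers it by 0.2 kcal/mol: both count as about the same as in the gas phase. For toluene, the conductor-like model lowers the barrier by 0.2 kcal/mol; SMD raises it by 0.4 kcal/mol: both count as about the same as in the gas phase. Between the two solvents in the conductor-like model the barrier differs by 0.1 kcal/mol, which counts as about the same.

Charges are IAO charges. The labelled atoms are C1, N4 and O6 of the chain and C8 and C2 of the ring double bond; at them C1-C8 and O6-C2 form, C1-N4 drops to a double bond and C8-C2 drops to a single bond, while O6-N4 is drawn single on both sides. Signs aside, the labelled atoms bear 0.17 e less charge at the transition state than at the reactant end of the path. Of every 100 steps computed alike whose labelled atoms bear over 0.10 e less charge, signs aside, at the transition state, acetonitrile in the conductor-like model lowers the barrier in 30, leaves it about the same in 35 and raises it in 35: this step is one of the 35 with about the same barrier; in SMD acetonitrile leaves this step's barrier about the same.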